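In `C[C@:7]1(C(F)F)[CH2:4][C:8](=O)[O:5]1>>C[C:7](C(F)F)=[CH2:4].O=[C:8]=[O:5]`, C7 carries a methyl group and a difluoromethyl group, C4 is a methylene carbon, and C8 carries the carbonyl oxygen. The step drawn here, read from left to right, is a loss of carbon dioxide from a beta-lactone ([2+2] cycloreversion to an alkene). The reactant `C[C@:7]1(C(F)F)[CH2:4][C:8](=O)[O:5]1` is a four-membered ring made of C7, C4, C8 and O5, with O5 as the ring oxygen. It is drawn with a defined configuration at C7. The product side holds two separate molecules. One, `[CH2:4]=[C:7](C)C(F)F`, is the alkene, with C4 as its methylene end and C7 as its inner carbon, now drawn with no configuration mark. The other, `O=[C:8]=[O:5]`, is carbon dioxide, built from C8, O5 and the carbonyl oxygen. C4-C8 breaks, and C7-O5 breaks. What is new on the product side is an extra bond between atoms already joined: C4-C7 rises to a double bond, and O5-C8 rises to a double bond.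

Each reaction energy is taken between the separate, relaxed molecules of the two sides; all energies are electronic energies in the gas phase; both levels are run on one set of geometries, from B3LYP-D3(BJ)/def2-SVP. At B3LYP-D3(BJ)/def2-SVP this step's reaction energy is -7.5 kcal/mol; at ωB97M-V/def2-TZVP it is -7.4 kcal/mol, a shift of +0.1 kcal/mol. Within the class, over 172 counted steps, the median shift is +1.2 kcal/mol, with eight of ten between +0.3 kcal/mol and +1.7 kcal/mol; this step is among those counted and lies under that span. With a further step of this class in hand, its reaction energy at B3LYP-D3(BJ)/def2-SVP plus 1.2 kcal/mol stands for the one at ωB97M-V/def2-TZVP, give or take 0.9 kcal/mol (how far that span reaches from its median); the margin tells how well the one level can stand in for the other in this class, not how accurate either is. Applied to this step, the rule turns -7.5 kcal/mol into -6.3 kcal/mol (plus 1.2 kcal/mol), against -7.4 kcal/mol at ωB97M-V/def2-TZVP, 1.1 kcal/mol away, outside the margin.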